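Start with what the drawing itself shows, and take nothing else on trust. The reactant `N[C:9](=O)[CH:1](N)[C:8](N)=[O:6]` has a central carbon, C1, that carries one hydrogen, an amino group and two primary amide groups. One amide carbon is C9. The other is C8, whose carbonyl oxygen is O6. The product `N[C:9](=O)[O:6]/[C:8](N)=[CH:1]/N` has C9 attached to O6 and no longer to C1. So the whole carbamoyl group moves from carbon to oxygen. C9-O6 forms and C9-C1 breaks. In the drawn structures C8-C1 rises to a double bond, and C8-O6 drops to a single bond. C9 keeps its own amino group and its own carbonyl oxygen throughout. C1 keeps its amino group and ends as one end of the new alkene. The reacting atoms C9, C1, C8 and O6 form a ring of four atoms at the transition state.

The drawing leaves several things open. How high is the barrier? Where on the path does the transition state lie? How many stages do the bond changes take? How far apart are C9 and O6 at the points that matter?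

Each of these needs a convention before it needs a number. For the energies, energies are given in electronic energy at B3LYP-D3(BJ)/def2-SVP in the gas phase, unless something else is named, and a barrier is counted from the minimum at the reactant end of the path. For the bonds, bond orders are Wiberg bond orders in the IAO basis.

The place to begin is the reactant end of the stretch, with an eye on the distance from the migrating carbon to the oxygen that is to receive it, and on the bond that still holds that carbon. In the calculation, 2% into the stretch of the path in which the bonds change, the electronic energy at B3LYP-D3(BJ)/def2-SVP in the gas phase stands at 26.6 kcal/mol above the minimum at the reactant end of the path; C9-O6 is 2.31 Å long (bond order 0.04), C9-C1 is 1.67 Å long (0.84).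

The next thing to ask is how the changes are distributed over the path. On that, along the path the bonds change in one stage.

Then comes the position of the top. Here the transition state comes at 57% of the stretch of the path in which the bonds change. What do the two bonds at C9 look like at that place? In the optimised path, 57% into the stretch of the path in which the bonds change, the electronic energy at B3LYP-D3(BJ)/def2-SVP in the gas phase stands at 71.0 kcal/mol above the minimum at the reactant end of the path; C9-O6 is 1.71 Å long (bond order 0.51), C9-C1 is 2.14 Å long (0.34). As for a verdict on its position, judged by how far the bond changes have come, the transition state is central.

A sceptic also wants the midpoint of each bond given separately. For the new bond, C9-O6 is half changed at 57% of the stretch of the path in which the bonds change. For the old one, C9-C1 is half changed at 51% of that stretch.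

What remains is the height of the climb, and whether that number depends on the method used for the energy. The path has a barrier in electronic energy above the minimum at the reactant end of the path at B3LYP-D3(BJ)/def2-SVP in the gas phase that comes to 71.0 kcal/mol. A second energy evaluation on the same geometries yields a barrier in electronic energy above the minimum at the reactant end of the path at ωB97M-V/def2-TZVP//B3LYP-D3(BJ)/def2-SVP in the gas phase that comes to 71.1 kcal/mol.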